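`CO[C:8](C[O:7][C:1](=O)O)=[CH2:2]`

A: Take the ring of atoms in which the bonds change: C1, C2, C8 and O7. At the saddle point these reacting atoms form a ring of four atoms.

B: Show me the whole step, with labels.

A: `CO[C:8](C[O:7][C:1](=O)O)=[CH2:2]>>CO[C:8]1([CH2:2][C:1](=O)O)C[O:7]1`. In the reactant `[CH2:2]=[C:8](C[O:7][C:1](=O)O)OC` the oxygen O7 carries the carboxyl carbon C1, and a methylene group links O7 to C8. C8 bears the methoxy group and is doubly bonded to the methylene end C2.

B: Which bonds change, then?

A: C1-O7 breaks. C1-C2 forms, and C8-O7 forms. C8-C2 drops to a single bond. The carboxyl group passes from oxygen to carbon, and O7 closes onto C8.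

B: So the product `CO[C:8]1([CH2:2][C:1](=O)O)C[O:7]1` holds a three-membered ring of O7, C8 and the linking methylene carbon.

A: Yes, with the methoxy group still on C8 and an acetic acid arm beside it.

B: Where were the structures optimised?

A: Saddle point and both minima at B3LYP-D3(BJ)/def2-SVP, in the gas phase. Every other level is a single point on those structures.

B: Then the open questions. How high is the barrier? How does the number differ once another level is applied to the same structures?

A: The convention comes before any energy: barriers are counted from the minimum at the reactant end of the path; unless something else is named they are given in electronic energy, in the gas phase, at B3LYP-D3(BJ)/def2-SVP.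

B: Shifts before barriers, please. What does removing the dispersion term do, basis set kept?

A: For this saddle point, going from B3LYP-D3(BJ)/def2-SVP to B3LYP/def2-SVP//B3LYP-D3(BJ)/def2-SVP, in electronic energy in the gas phase, moves the barrier, counted from the minimum at the reactant end of the path, by 1.0 kcal/mol, which counts as about the same.

B: And the next level, with the triple-zeta basis set?

A: Here going from B3LYP-D3(BJ)/def2-SVP to M06-2X/def2-TZVP//B3LYP-D3(BJ)/def2-SVP, in electronic energy in the gas phase, raises the barrier, counted from the minimum at the reactant end of the path, by 2.3 kcal/mol.

B: Now the barriers themselves, in the same order of levels, with the fourth level at the end.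

A: In the calculation, keeping the structures of the saddle point and of the minima on both sides as B3LYP-D3(BJ)/def2-SVP gave them, the barrier in electronic energy above the minimum at the reactant end of the path in the gas phase is 59.5 kcal/mol at B3LYP-D3(BJ)/def2-SVP, 60.5 kcal/mol at B3LYP/def2-SVP, 61.8 kcal/mol at M06-2X/def2-TZVP and 58.5 kcal/mol at ωB97M-V/def2-TZVP.

B: And the reaction energy between the two minima, at the level of the geometry?

A: The optimised minima yield an 11.5 kcal/mol reaction energy in electronic energy between the minima at the two ends of the path at B3LYP-D3(BJ)/def2-SVP in the gas phase.

B: And for the last level in the series?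

A: The single points there return an 8.7 kcal/mol reaction energy in electronic energy between the minima at the two ends of the path at ωB97M-V/def2-TZVP//B3LYP-D3(BJ)/def2-SVP in the gas phase.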